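`C1CC1/[CH:1]=[CH:7]/[CH:3]=[CH2:9].FC[CH:2]=[O:8]`

One position varies in this series, the group on C1 of the diene, and five groups are tried there: cyclopropyl, 2-thienyl, ethylthio, hydrogen and acetoxy. The cyclopropyl case, drawn with its labels, is `C1CC1/[CH:1]=[CH:7]/[CH:3]=[CH2:9].FC[CH:2]=[O:8]>>FC[C@@H:2]1[C@H:1](C2CC2)[CH:7]=[CH:3][CH2:9][O:8]1`. The other dienes are `C=C/C=C/c1cccs1`, `C=C/C=C/SCC`, `C=CC=C` and `C=C/C=C/OC(C)=O`, and every one of them meets one aldehyde, `O=CCF`.

All five reactions share their drawn bond changes. The diene carbons C1, C7, C3 and C9 join C2 and O8 of the aldehyde: C1-C2 forms, C9-O8 forms, and a six-membered ring closes. In the drawn product, C7-C3 rises to a double bond, C1-C7 drops to a single bond, C3-C9 drops to a single bond and C2-O8 drops to a single bond. At the transition state the reacting atoms form a ring of six atoms in every member.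

What differs sits directly on C1, a terminus of the diene and the atom that receives the new bond to C2. That carbon stands three bonds from C9, the other terminus. Sorted by the atom attached to C1, the cyclopropyl and 2-thienyl groups attach through carbon, the ethylthio group through sulfur and the acetoxy group through oxygen. In the hydrogen member, C1 is a methylene end. How high is the barrier for each group, and which other quantities change from member to member along with it?

Energies now enter the discussion, and energies are given in electronic energy at ωB97M-V/def2-TZVP//B3LYP-D3(BJ)/def2-SVP in the gas phase and a barrier is counted from the separated molecules, unless something else is named. The calculation gives a range of 3.0 kcal/mol between the lowest and the highest value of the barrier in electronic energy above the separated molecules at ωB97M-V/def2-TZVP//B3LYP-D3(BJ)/def2-SVP in the gas phase in the series. As for the individual groups, in rising order of the barrier in electronic energy above the separated molecules at ωB97M-V/def2-TZVP//B3LYP-D3(BJ)/def2-SVP in the gas phase: the hydrogen member, 22.3 kcal/mol; the cyclopropyl member, 23.4 kcal/mol, and the acetoxy member, 23.5 kcal/mol, about the same; the 2-thienyl member, 24.8 kcal/mol, and the ethylthio member, 25.3 kcal/mol, about the same.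

Now the reaction energies. Closing the ring comes with a reaction energy for the cyclopropyl member of -28.1 kcal/mol in electronic energy between the separate, relaxed molecules of the two sides at ωB97M-V/def2-TZVP//B3LYP-D3(BJ)/def2-SVP in the gas phase. Next stands a reaction energy for the 2-thienyl member of -26.9 kcal/mol in electronic energy between the separate, relaxed molecules of the two sides at ωB97M-V/def2-TZVP//B3LYP-D3(BJ)/def2-SVP in the gas phase. Then comes a reaction energy for the ethylthio member of -27.9 kcal/mol in electronic energy between the separate, relaxed molecules of the two sides at ωB97M-V/def2-TZVP//B3LYP-D3(BJ)/def2-SVP in the gas phase. Beside these stands a reaction energy for the hydrogen member of -29.8 kcal/mol in electronic energy between the separate, relaxed molecules of the two sides at ωB97M-V/def2-TZVP//B3LYP-D3(BJ)/def2-SVP in the gas phase. The set is completed by a reaction energy for the acetoxy member of -29.5 kcal/mol in electronic energy between the separate, relaxed molecules of the two sides at ωB97M-V/def2-TZVP//B3LYP-D3(BJ)/def2-SVP in the gas phase. Does the reaction energy go along with the barrier here?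

Among the five members, in every pair that differs in both, the lower barrier in electronic energy above the separated molecules at ωB97M-V/def2-TZVP//B3LYP-D3(BJ)/def2-SVP in the gas phase goes with the lower reaction energy between the separate, relaxed molecules of the two sides; in two further pairs the barrier differs though the reaction energy does not.

Now the C9-O8 distance at the transition state. The optimised structures give this ordering: in rising order of the length of C9-O8 at the transition state: the 2-thienyl member, 1.91 Å, and the ethylthio member, 1.93 Å, about the same; the acetoxy member, 1.97 Å, and the cyclopropyl member, 1.99 Å, about the same; the hydrogen member, 2.06 Å. Does this distance go along with the barrier here?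

Among the five members, in every pair that differs in both, the lower barrier in electronic energy above the separated molecules at ωB97M-V/def2-TZVP//B3LYP-D3(BJ)/def2-SVP in the gas phase goes with the longer C9-O8 distance at the transition state.

The other new bond is C1-C2. The computed structures have a C1-C2 distance of 2.06 Å at the transition state of the cyclopropyl member and a C1-C2 distance of 2.10 Å at the transition state of the 2-thienyl member. The remaining values are a C1-C2 distance of 2.07 Å at the transition state of the ethylthio member, a C1-C2 distance of 2.03 Å at the transition state of the hydrogen member and a C1-C2 distance of 2.10 Å at the transition state of the acetoxy member. Does the C1-C2 distance go along with the barrier here?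

Among the five members, in every pair that differs in both, the lower barrier in electronic energy above the separated molecules at ωB97M-V/def2-TZVP//B3LYP-D3(BJ)/def2-SVP in the gas phase goes with the shorter C1-C2 distance at the transition state; in four further pairs the barrier differs though that distance does not.

One further question concerns the two new bonds themselves. In what follows, by bond order is meant the Wiberg bond order in the IAO basis, at B3LYP-D3(BJ)/def2-SVP. Where on the path does the saddle point stand? In the calculation, the transition state is central in all five members. How evenly do the two new bonds change? The saddle points carry a synchronicity of 0.93 at the transition state of the cyclopropyl member and a synchronicity of 0.99 at the transition state of the 2-thienyl member. Alongside them come a synchronicity of 0.98 at the transition state of the ethylthio member, a synchronicity of 0.86 at the transition state of the hydrogen member and a synchronicity of 0.95 at the transition state of the acetoxy member. Two of the sulfur-bearing dienes can be followed bond by bond. C1-C2 has made 46% of its change in bond order at the transition state of the ethylthio member, and C9-O8 has made 44% of its change in bond order. C1-C2 and C9-O8 are about equally far along at the transition state of the ethylthio member. C1-C2 has made 45% of its change in bond order at the transition state of the 2-thienyl member, and C9-O8 has made 45% of its change in bond order. Put as a single statement, at the transition state of the 2-thienyl member, C9-O8 and C1-C2 are about equally far along.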